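`[c:1]1(-[c:8]2[c:4](nn[s:5]2)S[CH2:6]C(Nc2c(Br)cccc2)=O)[cH:2]ccc2ccc[cH:7][c:3]12`

A naphthalene and a five-membered thiadiazole ring are joined by a single bond from C1 of the naphthalene to C8 of the thiadiazole in `[c:1]1(-[c:8]2[c:4](nn[s:5]2)S[CH2:6]C(Nc2c(Br)cccc2)=O)[cH:2]ccc2ccc[cH:7][c:3]12`. A side chain leaves the thiadiazole through sulfur and a methylene carbon and ends in an amide, whose nitrogen carries a phenyl ring with bromine on the carbon beside the point of attachment. The bond that turns is C8-C1, and the start and end are drawn alike. The step is a biaryl-type turn through the plane. Around C8-C1, C4 bears a sulfur substituent, S5 is bare, C3 belongs to a fused ring and C2 bears a hydrogen. The origin of the coordinates and energies is the neural network potential OrbMol v2.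

The forecaster looked at each side of the bond and judged both congested. In the flat form named here, the thioether sulfur was taken to press on H2 and S5 on the peri hydrogen H7, the easier flat arrangement, as the reverse pushed the substituted position into H7. The splayed exterior angles of the five-membered ring were credited with relieving some strain, though the long bonds and large radius of sulfur were thought to give part of that back. Conjugation between the electron-poor thiadiazole and the naphthalene looked too weak to hold the rings flat, so the forecaster pictured a strongly twisted start, beyond a simple phenylnaphthalene yet short of perpendicular. Angle bending at C8 and C1, slight puckering and gained conjugation were counted as softening the cost of reaching planarity. The amide side chain was thought able to swing away, and the thioether to rotate out of the ring plane. The forecast was a moderate barrier, above that of an unsubstituted analogue and far from locking the axis.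

The twist about C8-C1 is about 65° in the first minimum, 2° in the transition structure and about 70° in the second minimum. For the twist at the start the forecast stood at 68°, about 3° too wide. At the transition state C4 faces C2 and S5 faces C3. The dihedral angle C4-C8-C1-C3 is 179° at the saddle. At the saddle point, where C4 meets C2, H6···H2 is down to 2.28 Å. On the edge where S5 faces C3, the closest contact at the transition state is S5···H7 at 2.26 Å. The potential approximates ωB97M-V/def2-TZVPD. At the saddle point the angle S5-C8-C1 comes to 125°; it is 124° in the first minimum and 125° in the second minimum. A second flat form, C4 beside C3, was left out. C8-C1 passes from 1.48 Å in the first minimum to 1.49 Å at the saddle and to 1.48 Å in the second minimum. Gas-phase electronic energy is meant, counted from the first minimum. The path from the first minimum climbs over a 10.9 kcal/mol barrier. One initial conformer lies behind the barrier. The end minus the start comes to 0.5 kcal/mol, and the two count as level. For the barrier the guess stood at 10.0 kcal/mol, 0.9 kcal/mol too low.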